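Bonds to make and break, read by label off the drawn step: `C[Si](C)(C)C[C@H:3](C)[C:1](=O)[N:5]=[N+:6]=[N-:2]>>C[Si](C)(C)C[C@H:3](C)[N:5]=[C:1]=O.[N:6]#[N:2]`. The step drawn here, read from left to right, is a Curtius rearrangement.

C3-N5 forms. C3-C1 breaks, and N5-N6 breaks. Those are the three bonds that appear or vanish; two others change order. C1-N5, a single bond in the drawn reactant, rises to a double bond. N6-N2, drawn as a double bond, ends as a triple bond.

The reactant `C[C@@H:3](C[Si](C)(C)C)[C:1](=O)[N:5]=[N+:6]=[N-:2]` is an acyl azide: one molecule with a chain of three nitrogens, N5, N6 and N2, attached to the carbonyl carbon C1. In that chain N5 is the nitrogen bonded to C1, N6 carries the formal plus charge and N2 the formal minus charge. C3 is the carbon on the other side of C1, a stereocentre bearing a hydrogen, a methyl group and a trimethylsilylmethyl group: a methylene links it to the silicon, which holds three methyl groups. That side chain has no bond on the list of changes, and the oxygen on C1 stays double-bonded to it. The step starts from this single molecule and gives two products. What is new in `C[C@@H:3](C[Si](C)(C)C)[N:5]=[C:1]=O` is the isocyanate group: C3 now bears N5, and C1 bears only N5 and its oxygen. The second product, `[N:6]#[N:2]`, is dinitrogen, N6 and N2 on their own. The stereo mark at C3 reads the same in both drawings, with N5 in the position that C1 held.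

The geometries come from B3LYP-D3(BJ)/def2-SVP; the barriers, electronic energies in the gas phase, count from the reactant at its lowest located minimum. 30.9 kcal/mol at M06-2X/def2-TZVP, 27.4 kcal/mol at ωB97M-V/def2-TZVP: this step's barrier moves by -3.5 kcal/mol between the two. Over 203 steps of the class, computed alike, that change has a median of -3.8 kcal/mol; its middle eight tenths run from -4.3 kcal/mol to -3.4 kcal/mol: this step lies inside that span. Add the class's median to a barrier at M06-2X/def2-TZVP: in eight of ten or more of these steps the sum lay within 0.5 kcal/mol of the barrier at ωB97M-V/def2-TZVP; on a next step of the class allow for as much. For this step too the sum came within the allowance: 27.1 kcal/mol, 0.3 kcal/mol from its barrier at ωB97M-V/def2-TZVP.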